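The reactant `C[N:6]1C=C=[N:7][CH:5]1O` is a five-membered ring. Its labelled carbon C5 carries a hydroxyl group and one hydrogen, and it is bonded to both ring nitrogens. N6 bears a methyl group and is joined on its other side to a ring carbon that is part of a cumulated pair of double bonds. That pair ends at N7, which is drawn with a double bond into the ring and a single bond to C5. C5 is thus the only saturated ring carbon, held between an amine-type nitrogen and an imine-type nitrogen.

The product `C/[N:6]=C/[C-]=[N+:7]=[CH:5]O` is an open chain. C5-N6 breaks, so the ring is opened at the bond between the hydroxyl-bearing carbon and the methylated nitrogen. C5-N7 rises to a double bond, and the double bond between the two unlabelled ring carbons drops to a single bond. In the drawing N6 ends as the nitrogen of a methyl imine, N7 carries a formal positive charge between two double bonds, and the carbon next to N7 carries the formal negative charge. The hydroxyl group stays on C5 throughout, and the methyl group stays on N6.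

One bond breaks and no bond forms, so the step is a plain ring opening with a single saddle point between two minima. The saddle point and both minima were optimised at B3LYP-D3(BJ)/def2-SVP in the gas phase; each of the other levels enters as a single point on those structures. Two questions are then open. How high is the barrier for breaking the ring bond at the geometry's own level? By how much does that number differ when the energy is taken at another level?

A convention comes before any energy: energies are given in electronic energy at B3LYP-D3(BJ)/def2-SVP in the gas phase, unless something else is named, and a barrier is counted from the minimum at the reactant end of the path.

The shifts are taken in turn, beginning with the level that keeps the basis set. Set against B3LYP-D3(BJ)/def2-SVP, B3LYP/def2-SVP//B3LYP-D3(BJ)/def2-SVP moves the barrier, counted from the minimum at the reactant end of the path, by 0.4 kcal/mol, which counts as about the same, both in electronic energy in the gas phase. Next is a level with another name and another basis set: set against B3LYP-D3(BJ)/def2-SVP, M06-2X/def2-TZVP//B3LYP-D3(BJ)/def2-SVP raises the barrier, counted from the minimum at the reactant end of the path, by 3.4 kcal/mol, both in electronic energy in the gas phase. For the remaining level, set against B3LYP-D3(BJ)/def2-SVP, ωB97M-V/def2-TZVP//B3LYP-D3(BJ)/def2-SVP raises the barrier, counted from the minimum at the reactant end of the path, by 3.4 kcal/mol, both in electronic energy in the gas phase.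

With the shifts stated, the barriers themselves can be set out in the same order of levels: on the geometries optimised at B3LYP-D3(BJ)/def2-SVP, the saddle point's and those of the minima on both sides, the barrier in electronic energy above the minimum at the reactant end of the path in the gas phase comes to 5.3 kcal/mol at B3LYP-D3(BJ)/def2-SVP, 5.0 kcal/mol at B3LYP/def2-SVP, 8.7 kcal/mol at M06-2X/def2-TZVP and 8.8 kcal/mol at ωB97M-V/def2-TZVP.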